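The groups at the reacting atoms can be read from the drawing: `O=c1o[cH:9][cH:6][cH:1][c:5]1Cl.CC(=O)[C:2]#[CH:7]>>CC(=O)[C:2]1=[CH:7][C@@:5]2(Cl)C(=O)O[C@@H:9]1[CH:6]=[CH:1]2`. The step drawn here, read from left to right, is a Diels-Alder reaction of a 2-pyrone with an alkyne. The pyrone `O=c1o[cH:9][cH:6][cH:1][c:5]1Cl` is a six-membered ring of five carbons and one oxygen, and one of the ring carbons is a carbonyl carbon. Its reacting atoms are C5 and C9. C5 bears a chlorine atom and stands next to the carbonyl carbon, while C9 bears a hydrogen atom and is bonded to the ring oxygen. The alkyne `[CH:7]#[C:2]C(C)=O` has C2 and C7 as its triple-bonded carbons: C2 bears an acetyl group and C7 a hydrogen atom. C5-C7 forms between the chlorine-bearing carbon and the hydrogen-bearing alkyne carbon. C9-C2 forms between the oxygen-bearing carbon and the acetyl-bearing alkyne carbon. C7-C2 drops to a double bond. In the pyrone ring, C5-C1 drops to a single bond, as does C6-C9, and C1-C6 rises to a double bond. The product `CC(=O)[C:2]1=[CH:7][C@:5]2(Cl)[CH:1]=[CH:6][C@H:9]1OC2=O` is bicyclic: three bridges of two atoms each link the bridgeheads C5 and C9, namely C7-C2, C1-C6 and the carbonyl carbon with the ring oxygen. Barriers are heights above the separated molecules; the structures are the gas-phase ones throughout, and a solvent model is laid on them in single-point calculations; the level is B3LYP-D3(BJ)/def2-SVP throughout, and the kind of energy is electronic. In the gas phase this step's barrier is 13.2 kcal/mol; in a conductor-like polarizable continuum model of acetonitrile it is 16.0 kcal/mol: a change of +2.8 kcal/mol. Taking the 389 counted steps of the class together, the shifts centre on a median of +1.3 kcal/mol, with eight of ten inside +0.4 kcal/mol to +2.2 kcal/mol; this step, itself counted, lies above that span. If a further step of this class is in question, the barrier in the gas phase plus 1.3 kcal/mol serves as the estimate of the one in the conductor-like model of acetonitrile, the margin being 0.9 kcal/mol, the farthest that the span runs from its median; the margin tells how well the one medium's barrier can stand in for the other's, nothing on the continuum model's accuracy; at 0.9 kcal/mol the margin is over half of the median's 1.3 kcal/mol: the rule says which way the barrier shifts rather than how far. On the present step 13.2 kcal/mol plus 1.3 kcal/mol comes out at 14.5 kcal/mol, beside 16.0 kcal/mol computed in the conductor-like model of acetonitrile, and that leaves 1.5 kcal/mol, outside the margin; with nothing added the gap would be 2.8 kcal/mol.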